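Start with the groups on and next to the reacting atoms in this drawing: `C[C:5](C[C:2](=O)[OH:3])=[C:6](O)O>>C[C:5]1([C:6](O)(O)[OH:3])C[C:2]1=O`. Sorted by what happens to the bonds, this step stands with steps that start from one molecule, from a public data set, recomputed at one level, in which likewise a carbon-carbon bond forms, a carbon-oxygen bond forms, a carbon-oxygen bond breaks and a carbon-carbon double bond becomes a single bond. The class takes in which changing bonds share an atom and leaves out all else in a structure; in size the members go up to 10 non-hydrogen atoms. The starting material is one open-chain molecule. At one end stands a carboxylic acid: C2 carries a carbonyl oxygen and the hydroxyl oxygen O3. A methylene group links C2 to C5. C5 carries a methyl group and is double-bonded to C6, and C6 carries two hydroxyl groups. That end of the molecule is an alkene with both of its oxygens on one carbon. The acid carbon C2 and the alkene carbon C5 are two bonds apart, through the methylene carbon, and O3 has no bond to C6 in the starting material. In the step, C2-O3 breaks and O3 moves from the acid carbon to C6, where C6-O3 forms. C2-C5 forms in the same step, and C6-C5 drops to a single bond. The new C2-C5 bond closes a three-membered ring of C2, C5 and the methylene carbon, with the carbonyl group on C2. C5 now bears the methyl group and C6, and C6 bears three hydroxyl groups. One level throughout, B3LYP-D3(BJ)/def2-SVP, gas phase, geometries and harmonic frequencies included; in this class one molecule passes through the saddle point; each barrier is taken from the minimum at the reactant end of the path. The energy that vibrations keep at absolute zero, the zero-point energy, differs between starting point and saddle point: that difference is added to the electronic barrier. This step has an electronic barrier of 74.6 kcal/mol; with zero-point energy it stands at 72.3 kcal/mol: a correction of -2.3 kcal/mol. In the 120 steps counted for this class the median correction is -2.5 kcal/mol, four in five from -3.4 kcal/mol to -1.7 kcal/mol; this step's correction lies inside that range. An estimate for a further step of the class: its electronic barrier with 2.5 kcal/mol taken off, give or take 0.9 kcal/mol; at least four counted steps in five bear that out. 74.6 kcal/mol less 2.5 kcal/mol leaves 72.1 kcal/mol; computed: 72.3 kcal/mol; the gap, 0.2 kcal/mol, lies inside the margin.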